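Exam question: for the step `N#C[CH:7]1[O:5][C:8](=O)[NH:9][CH2:3]1>>[H]/[N:9]=[CH:3]/[CH2:7]C#N.O=[C:8]=[O:5]`, how high is the barrier and what does the transition state look like?

The forecaster's first thought was of a cyclic carbamate that falls apart in one motion. As drawn, the five-membered ring runs from C7 through O5, C8, N9 and C3 and closes back on C7, and C7 carries the cyano group. H3 must leave C3 for C7, so C3-H3 breaks and C7-H3 forms. N9-C8 and C7-O5 break as well, while C3-N9 rises to a double bond and C8-O5 rises to a double bond. The pieces that leave are carbon dioxide and an imine.

The forecaster pictured the lone pair of N9 pushing toward C3. It reasoned that C3 could accept this push only by giving up its hydrogen. It also reasoned that C7 could take that hydrogen only if its bond to O5 broke. The forecaster argued that strong sigma bonds would have to break in one motion. It assumed that no charge relay or catalyst would help the loss of carbon dioxide. The forecaster judged the barrier from these costs. Both ring bonds should be stretched but still present at the transition state. The forecaster reasoned that C7-O5 would be further along than N9-C8 on the mistaken premise that the cyano group makes C7 the better site to carry charge, when in fact a cyano group destabilises the positive charge that a departing O5 would leave there. The forecaster concluded that the transition state would lie past the midpoint and would be late.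

Now to the computed path. The calculation locates a saddle point with a single imaginary frequency of 1139i cm-1, and the path has a single stage. Energies are given in electronic energy at ωB97M-V/def2-TZVP//B3LYP-D3(BJ)/def2-SVP in the gas phase, unless something else is named, and a barrier is counted from the minimum at the reactant end of the path. Climbing to this saddle point, the calculation gives a barrier in electronic energy above the minimum at the reactant end of the path at ωB97M-V/def2-TZVP//B3LYP-D3(BJ)/def2-SVP in the gas phase that comes to 80.9 kcal/mol. The blind forecast of 64.0 kcal/mol for the barrier in electronic energy above the minimum at the reactant end of the path at ωB97M-V/def2-TZVP//B3LYP-D3(BJ)/def2-SVP in the gas phase lies 16.9 kcal/mol under the calculated value. Next comes a -1.7 kcal/mol reaction energy in electronic energy between the minima at the two ends of the path at ωB97M-V/def2-TZVP//B3LYP-D3(BJ)/def2-SVP in the gas phase.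

The ring bond on the nitrogen side is the first distance to settle. The optimised structures have N9-C8 measuring 1.37 Å at the reactant end of the path and N9-C8 measuring 1.60 Å at the transition state. The forecast of 1.85 Å for N9-C8 is 0.25 Å longer than the calculated value. On the oxygen side, the ring bond shows C7-O5 measuring 1.42 Å at the reactant end of the path and C7-O5 measuring 2.34 Å at the transition state. The forecast of 2.05 Å for C7-O5 is 0.29 Å shorter than the calculated value. The migrating hydrogen comes next, on its way between two carbons. It sets out with C3-H3 measuring 1.10 Å at the reactant end of the path and arrives with C7-H3 measuring 1.10 Å at the product end of the path. C7-H3 at the transition state, 1.50 Å, is longer than C3-H3, 1.28 Å.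

How far has each bond come? By bond order is meant the Wiberg bond order in the IAO basis, by charge the IAO charge, at B3LYP-D3(BJ)/def2-SVP. The bond order of C7-O5 at the transition state, 0.19, is smaller than that of N9-C8, 0.72. For the ring bonds, C7-O5 has made 80% of its change in bond order at the transition state, and N9-C8 has made 37% of its change in bond order. Along the path C7-O5 changes before N9-C8. For the hydrogen, C3-H3 has made 45% of its change in bond order at the transition state, and C7-H3 has made 36% of its change in bond order. Along the path C3-H3 and C7-H3 change together. Of the stretching of the four forming and breaking bonds in the imaginary mode, C7-H3 makes up 66%, and of the stretching of the four forming and breaking bonds in the imaginary mode, C3-H3 makes up 28%. The two bonds bound for double-bond status appear with a C3-N9 bond order of 1.29 at the transition state and a C8-O5 bond order of 1.47. The step as a whole comes with a synchronicity of 0.79 at the transition state. On average the four forming and breaking bonds stand at 50% of their change in bond order at the transition state. The blind forecast that the transition state would be late does not hold: the transition state is central.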